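Which groups sit on the reacting atoms in `CCO[C@H:4]([CH:9]=[CH2:7])[O:6][C:2](C)=[CH2:1]>>CCO/[CH:4]=[CH:9]\[CH2:7][CH2:1][C:2](C)=[O:6]`? C4 carries an ethoxy group and one hydrogen, and it is bonded to O6 and to C9. C9 carries one hydrogen and is double-bonded to C7, a methylene end. O6 links C4 to C2. C2 carries a methyl group and is double-bonded to C1, another methylene end. Read along the chain, the atoms run C1, C2, O6, C4, C9, C7: six atoms, with a carbon-carbon double bond at each end and the oxygen in the middle of the chain's single bonds.

What does the product demand of this chain? Its two methylene ends are joined, and its oxygen is gone from C4. C1-C7 forms and O6-C4 breaks. C2-O6 rises to a double bond, which makes C2 the carbonyl carbon of a ketone with its methyl group still in place. C4-C9 rises to a double bond. C1-C2 drops to a single bond, and C9-C7 drops to a single bond.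

What becomes of the groups? No bond of the ethoxy group or of the methyl group changes. C4 is a stereocentre in the reactant; in the product it is a doubly bonded carbon with one hydrogen and the ethoxy group. The product as drawn has the ethoxy group and C7 on the same side of the C4-C9 double bond.

What shape does the step pass through? At the saddle point the reacting atoms form a ring of six atoms, a boat, and C1-C7 forms and O6-C4 breaks in the same step.

How high is that saddle point above the reactant end of the path?

No structure was relaxed in a solvent: each number there rests on single points at the gas-phase geometries and is set against the gas phase; energies are electronic, at B3LYP-D3(BJ)/def2-SVP, the barrier counted from the minimum at the reactant end of the path; 0.5 kcal/mol or less counts as about the same. The calculation finds a barrier of 23.7 kcal/mol in the gas phase.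

In acetonitrile the conductor-like model lowers the barrier by 1.4 kcal/mol and SMD lowers it by 1.3 kcal/mol. In toluene the conductor-like model lowers the barrier by 0.8 kcal/mol and SMD lowers it by 0.8 kcal/mol. In the conductor-like model the barrier comes out 0.6 kcal/mol lower in acetonitrile than in toluene.

By charge is meant the IAO charge. The labelled atoms as drawn are C1, C2, O6, C4, C9 and C7, the six atoms of the chain, and at them C1-C7 forms, O6-C4 breaks, C2-O6 rises to a double bond, C4-C9 rises to a double bond, C1-C2 drops to a single bond and C9-C7 drops to a single bond. Signs aside, the labelled atoms bear 0.12 e more charge at the transition state than at the reactant end of the path. Take 100 steps computed alike whose labelled atoms bear over 0.10 e more charge, signs aside, at the transition state: acetonitrile in the conductor-like model lowers the barrier in 71 of them, leaves it about the same in 20 and raises it in 9; this step is among the 71 with the lower barrier; in SMD acetonitrile lowers this step's barrier.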